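`C[S:9]Cc1ccccc1.C[C:3](=[O:1])[O:2][OH:8]`

Start with what is on the page. Sulfur S9 in the sulfide carries a methyl group and a benzyl group. In the peracid, O8 stands between H8 and O2, and O2 is joined to C3, which also carries a methyl group and a double bond to O1.

The reaction as drawn is `C[S:9]Cc1ccccc1.C[C:3](=[O:1])[O:2][OH:8]>>C[S@@:9](Cc1ccccc1)=[O:8].C[C:3]([OH:1])=[O:2]`.

Reading across the arrow, O8 ends up on sulfur and H8 ends up on O1. S9-O8 forms and H8-O1 forms, while O8-H8 and O8-O2 break. C3-O1 drops to a single bond and O2-C3 rises to a double bond.

As drawn, from left to right, this step is an oxidation of a sulfide or thiophene at sulfur by a peracid. The barrier is computed for the neutral sulfide and the neutral peracid in the gas phase, so it gives no rate, and this step alone does not show how a sulfide compares with its sulfoxide.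

How high is the pass on the way across? From which starting point is that height counted, and what becomes of the number when the energy method or the surroundings change?

First the ground rules for the count: unless something else is named, barriers are counted from the separated molecules and given in electronic energy, in the gas phase, at ωB97M-V/def2-TZVP//B3LYP-D3(BJ)/def2-SVP. The calculation puts the pass at a 15.2 kcal/mol barrier in electronic energy above the separated molecules at ωB97M-V/def2-TZVP//B3LYP-D3(BJ)/def2-SVP in the gas phase.

Two bottles on the shelf are one starting point. Once the two molecules have formed a complex, there is a second starting point at the reactant end of the path. The same saddle point then stands at a 21.0 kcal/mol barrier in electronic energy above the complex of the two partners at ωB97M-V/def2-TZVP//B3LYP-D3(BJ)/def2-SVP in the gas phase. Counted from the complex of the two partners the barrier in electronic energy at B3LYP-D3(BJ)/def2-SVP in the gas phase is 9.7 kcal/mol higher than counted from the separated molecules. Keep basis-set superposition in mind: with a double-zeta basis, partners that sit close use each other's basis functions, so the complex and the saddle point both come out a few kcal/mol too low relative to the separated molecules.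

Now keep the geometries and swap only the method used for the energy. The barrier in electronic energy above the separated molecules in the gas phase, always with the saddle point and the minima on both sides as optimised at B3LYP-D3(BJ)/def2-SVP, comes to 3.0 kcal/mol at B3LYP-D3(BJ)/def2-SVP, 16.2 kcal/mol at M06-2X/6-311+G(d,p), 7.5 kcal/mol at PBE0-D3(BJ)/def2-SVP, 14.0 kcal/mol at ωB97X-D/def2-SVP and 15.2 kcal/mol at ωB97M-V/def2-TZVP.

Next, hold each method up against the one that made the geometries. Set against B3LYP-D3(BJ)/def2-SVP, PBE0-D3(BJ)/def2-SVP//B3LYP-D3(BJ)/def2-SVP raises the barrier, counted from the separated molecules, by 4.5 kcal/mol; both barriers are in electronic energy in the gas phase. In the second comparison, set against B3LYP-D3(BJ)/def2-SVP, ωB97X-D/def2-SVP//B3LYP-D3(BJ)/def2-SVP raises the barrier, counted from the separated molecules, by 11.0 kcal/mol; both barriers are in electronic energy in the gas phase. In the third, set against B3LYP-D3(BJ)/def2-SVP, M06-2X/6-311+G(d,p)//B3LYP-D3(BJ)/def2-SVP raises the barrier, counted from the separated molecules, by 13.2 kcal/mol; both barriers are in electronic energy in the gas phase.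

Last come the surroundings, with two solvents and two models for each. The barrier, counted from the separated molecules, falls by 2.3 kcal/mol on the way from the gas phase into a conductor-like polarizable continuum model of acetonitrile, at B3LYP-D3(BJ)/def2-SVP, in electronic energy, while the barrier, counted from the separated molecules, moves by 0.5 kcal/mol on the way from the gas phase into the SMD (solvation model based on density) continuum model of acetonitrile, at B3LYP-D3(BJ)/def2-SVP, in electronic energy: the two values count as about the same. For the second solvent, the barrier, counted from the separated molecules, falls by 1.1 kcal/mol on the way from the gas phase into a conductor-like polarizable continuum model of toluene, at B3LYP-D3(BJ)/def2-SVP, in electronic energy, while the barrier, counted from the separated molecules, moves by 0.6 kcal/mol on the way from the gas phase into the SMD (solvation model based on density) continuum model of toluene, at B3LYP-D3(BJ)/def2-SVP, in electronic energy: the two values count as about the same.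

Where does the step lead? The path closes with a reaction energy that comes to -44.2 kcal/mol in electronic energy between the minima at the two ends of the path at B3LYP-D3(BJ)/def2-SVP in the gas phase. It also closes with a reaction energy that comes to -53.4 kcal/mol in electronic energy between the minima at the two ends of the path at ωB97M-V/def2-TZVP//B3LYP-D3(BJ)/def2-SVP in the gas phase.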